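`COC(=O)[C:3]1=[CH:5][C@@H:6]2[O:2][C:8](=O)[C@H:1]1[C:11](C(C)=O)=[CH:4]2`

A: The ester group sits on C3 and the acetyl group on C11, and both of these carbons are bonded to C1. C1 also carries the lactone carbonyl carbon C8, while the lactone oxygen O2 sits on C6. Three two-atom bridges join C1 and C6, and each of those two carbons carries one hydrogen.

B: Write out the whole step.

A: Here it is: `COC(=O)[C:3]1=[CH:5][C@@H:6]2[O:2][C:8](=O)[C@H:1]1[C:11](C(C)=O)=[CH:4]2>>COC(=O)[c:3]1[cH:5][cH:6][cH:4][c:11](C(C)=O)[cH:1]1.O=[C:8]=[O:2]`

B: As drawn, from left to right, this step is a retro-Diels-Alder loss of carbon dioxide from the bicyclic adduct of a 2-pyrone and an alkyne.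

A: Two bonds break, C1-C8 and C6-O2. C8 leaves with O2 as carbon dioxide, and C1, C3, C5, C6, C4 and C11 make up the benzene ring of the product.

B: What would one expect from the structures alone?

A: The forecaster reasoned that the ester and the acetyl group should lower the barrier slightly. It reasoned that the departing unit should become a very stable small molecule, and that the remaining carbons should collapse into a benzene ring. The forecaster argued that the reaction energy should be negative, since a bicyclic lactone should give a benzene ring with two carbonyl groups plus carbon dioxide.

B: Then we need a convention for the numbers.

A: The level is ωB97M-V/def2-TZVP//B3LYP-D3(BJ)/def2-SVP in the gas phase and the energies are given in electronic energy, unless something else is named; a barrier is counted from the reactant at its lowest located minimum.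

B: How high is the climb?

A: The calculation finds a barrier in electronic energy above the reactant at its lowest located minimum at ωB97M-V/def2-TZVP//B3LYP-D3(BJ)/def2-SVP in the gas phase that comes to 20.6 kcal/mol.

B: And the forecast of that height?

A: The blind forecast of 22.0 kcal/mol for the barrier in electronic energy above the reactant at its lowest located minimum at ωB97M-V/def2-TZVP//B3LYP-D3(BJ)/def2-SVP in the gas phase lies 1.4 kcal/mol over the calculated value and counts as a hit.

B: Now take the kinds of energy in turn, beginning with zero-point energy.

A: That correction brings us to a barrier in electronic energy with zero-point energy above the reactant at its lowest located minimum at ωB97M-V/def2-TZVP//B3LYP-D3(BJ)/def2-SVP in the gas phase that comes to 18.9 kcal/mol. The enthalpy of activation is the difference in enthalpy between the saddle point and the reactant, the heat needed at constant pressure to reach the saddle point. For this step we have a barrier in enthalpy above the reactant at its lowest located minimum at ωB97M-V/def2-TZVP//B3LYP-D3(BJ)/def2-SVP in the gas phase that comes to 18.9 kcal/mol.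

B: Free energy?

A: The saddle point stands at a barrier in free energy (harmonic, 1 atm) above the reactant at its lowest located minimum at ωB97M-V/def2-TZVP//B3LYP-D3(BJ)/def2-SVP in the gas phase that comes to 19.0 kcal/mol. Treating the low modes separately gives a barrier in free energy (low modes after Grimme, 1 atm) above the reactant at its lowest located minimum at ωB97M-V/def2-TZVP//B3LYP-D3(BJ)/def2-SVP in the gas phase that comes to 18.9 kcal/mol.

B: And the standard state?

A: The harmonic treatment shows a barrier in free energy (harmonic, 1 M) above the reactant at its lowest located minimum at ωB97M-V/def2-TZVP//B3LYP-D3(BJ)/def2-SVP in the gas phase that comes to 19.0 kcal/mol, and the low-mode treatment shows a barrier in free energy (low modes after Grimme, 1 M) above the reactant at its lowest located minimum at ωB97M-V/def2-TZVP//B3LYP-D3(BJ)/def2-SVP in the gas phase that comes to 18.9 kcal/mol.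

B: Is there a second place to start the count?

A: The minimum at the reactant end of the path is a starting point of its own, and from it the step shows a barrier in electronic energy above the minimum at the reactant end of the path at ωB97M-V/def2-TZVP//B3LYP-D3(BJ)/def2-SVP in the gas phase that comes to 20.1 kcal/mol.

B: Where does the step lead?

A: The path has a reaction energy of -49.1 kcal/mol in electronic energy between the minima at the two ends of the path at ωB97M-V/def2-TZVP//B3LYP-D3(BJ)/def2-SVP in the gas phase. The same path also shows a reaction energy of -54.3 kcal/mol in electronic energy between the minima at the two ends of the path at B3LYP-D3(BJ)/def2-SVP in the gas phase. The step ends with a reaction energy of -45.1 kcal/mol in electronic energy between the separate, relaxed molecules of the two sides at ωB97M-V/def2-TZVP//B3LYP-D3(BJ)/def2-SVP in the gas phase.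

B: And the forecast of that energy?

A: The blind forecast of -58.0 kcal/mol for the reaction energy in electronic energy between the separate, relaxed molecules of the two sides at ωB97M-V/def2-TZVP//B3LYP-D3(BJ)/def2-SVP in the gas phase lies 12.9 kcal/mol under the calculated value.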